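Of the two new bonds on this board, which one moves first? We write the step out: `C/[CH:6]=[CH:3]/[CH:4]=[CH2:1].C[C:9](C(=O)C(F)(F)F)=[CH2:2]>>C[C@H:6]1[CH:3]=[CH:4][CH2:1][C@:9](C)(C(=O)C(F)(F)F)[CH2:2]1`. As drawn, from left to right, this step is a Diels-Alder reaction. Partner A is `[CH2:1]=[CH:4]/[CH:3]=[CH:6]/C`, which bears C1, C3, C4 and C6, and partner B is `[CH2:2]=[C:9](C)C(=O)C(F)(F)F`, which bears C2 and C9.

We read the labels off the drawing. C1 is the methylene end of the chain in partner A, and C6, at the other end, bears a methyl group. Partner B has its methylene end at C2, and C9 bears a methyl group and the trifluoroacetyl group. C1-C9 forms and C6-C2 forms, so a ring of six carbons closes. C9-C2 drops to a single bond, C1-C4 and C3-C6 each drop to a single bond, and C4-C3 rises to a double bond.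

Now we go to the saddle point, where the reacting atoms form a ring of six atoms in the exo arrangement. How long are the new bonds there? The optimised structure has 2.56 Å for C1-C9 and 2.05 Å for C6-C2 at the transition state. We also need a measure of how far each bond has come: the bond orders are of Wiberg's kind, in the IAO basis and the charges are IAO charges, at B3LYP-D3(BJ)/def2-SVP. C1-C9 stands at 22% of its change in bond order at the transition state, and C6-C2 stands at 46% of its change in bond order. Along the path C6-C2 changes before C1-C9, and along the path the bonds change in one stage. Where does this point lie between reactants and product? The saddle point is early.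

Which partner gives electrons? Partner A has given up 0.16 e of charge at the transition state, and partner B has taken up 0.16 e of charge at the transition state. We turn to the frontier orbitals: the gap from the HOMO of partner B to the LUMO of partner A at B3LYP-D3(BJ)/def2-SVP, 7.0 eV, is larger than the gap from the HOMO of partner A to the LUMO of partner B at B3LYP-D3(BJ)/def2-SVP, 3.7 eV.

What does it cost to bend each partner into shape? For the energies, here the level is ωB97M-V/def2-TZVP//B3LYP-D3(BJ)/def2-SVP in the gas phase, energies are told in electronic energy and a barrier is measured from the separated molecules, save where something else is named. The electronic distortion energy of partner A at B3LYP-D3(BJ)/def2-SVP in the gas phase, 18.7 kcal/mol, is larger than that of partner B, 12.9 kcal/mol. Opposite that cost stands an electronic interaction energy of -22.0 kcal/mol between the two distorted partners at the transition state at B3LYP-D3(BJ)/def2-SVP in the gas phase.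

How high is the climb, then? The calculation gives a 17.2 kcal/mol barrier in electronic energy above the separated molecules at ωB97M-V/def2-TZVP//B3LYP-D3(BJ)/def2-SVP in the gas phase. And where does the step end? It closes with a reaction energy that comes to -41.9 kcal/mol in electronic energy between the separate, relaxed molecules of the two sides at ωB97M-V/def2-TZVP//B3LYP-D3(BJ)/def2-SVP in the gas phase.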